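The question is which bonds change in `O=[N+]([O-])c1cccc([C:7]#[N+:9][O-:1])c1.CC/[CH:8]=[CH:4]/C=O>>CC[C@H:8]1[C:7](c2cccc([N+](=O)[O-])c2)=[N:9][O:1][C@@H:4]1C=O` and how high the barrier of this step is.

The groups come straight from the drawing. The nitrile oxide `O=[N+]([O-])c1cccc([C:7]#[N+:9][O-:1])c1` has a benzene ring on C7, and that ring bears a nitro group meta to C7. C7 is triple-bonded to N9, N9 is bonded to O1, N9 bears the formal positive charge of this chain and O1 the formal negative one. The chain has two ends, C7 and O1, with N9 between them. The unsaturated aldehyde `CC/[CH:8]=[CH:4]/C=O` has its double bond between C8 and C4. An ethyl group stands on C8 and a formyl group on C4, and each of these two carbons also holds one hydrogen.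

Which end meets which carbon is read from the product `CC[C@H:8]1[C:7](c2cccc([N+](=O)[O-])c2)=[N:9][O:1][C@@H:4]1C=O`. There C7 is bonded to C8, so the carbon with the benzene ring stands next to the carbon with the ethyl group. O1 is bonded to C4, so the oxygen stands next to the carbon with the formyl group. The ring of the product runs C7, N9, O1, C4, C8 and back to C7. C7 is double-bonded to N9 there, C8 and C4 are joined by a single bond and are stereocentres as drawn, and N9 and O1 carry no formal charge. The nitro group and the formyl group are drawn unchanged on both sides. At the saddle point the reacting atoms form a ring of five atoms, and the carbonyl of the formyl group is s-cis to the reacting C8-C4 double bond.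

Energies are electronic, at B3LYP-D3(BJ)/def2-SVP; the barrier is counted from the complex of the two partners; each number in a solvent rests on single points at the gas-phase geometries and is set against the gas phase; 0.5 kcal/mol or less counts as about the same. For the closure of this ring the calculation finds a barrier of 16.5 kcal/mol in the gas phase. Acetonitrile lowers the barrier by 1.5 kcal/mol in the conductor-like model and lowers it by 1.8 kcal/mol in SMD. The ethyl group on C8 and the formyl group on C4 stand on neighbouring ring atoms in the product. Toluene lowers the barrier by 0.9 kcal/mol in the conductor-like model and lowers it by 0.7 kcal/mol in SMD. C7 keeps the benzene ring with its nitro group in the product. In the conductor-like model the barrier comes out 0.6 kcal/mol lower in acetonitrile than in toluene. By charge is meant the IAO charge. The labelled atoms are C7, N9 and O1 of the nitrile oxide and C8 and C4 of the aldehyde, and at them C7-C8 and O1-C4 form, C7-N9 drops to a double bond and C8-C4 drops to a single bond. At the transition state the labelled atoms bear 0.15 e less charge, signs aside, than at the reactant end of the path. Of every 100 steps computed alike whose labelled atoms bear over 0.10 e less charge, signs aside, at the transition state, acetonitrile in the conductor-like model lowers the barrier in 31, leaves it about the same in 36 and raises it in 33: this step is one of the 31 with the lower barrier; in SMD acetonitrile lowers this step's barrier.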